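In `CC(=O)N(C)[C:9](C)=[CH2:5]`, every substituent of the carbon-carbon double bond sits on one end. C9 carries a methyl group and an amide nitrogen, and that nitrogen bears a methyl group of its own and an acetyl group. C5, the other end of the double bond, is a methylene end with two hydrogens. The partner, `[CH:2]#[N+:1][NH-:3]`, is a chain of three atoms: C2, N1 and N3. C2 carries one hydrogen and is joined to N1 by a triple bond. N1, the central atom, has a formal positive charge and carries no hydrogen. N3 has a formal negative charge and carries one hydrogen. Each end of the chain therefore bears a single hydrogen as its one substituent.

The reaction as drawn is `[CH:2]#[N+:1][NH-:3].CC(=O)N(C)[C:9](C)=[CH2:5]>>CC(=O)N(C)[C@:9]1(C)[CH:2]=[N:1][NH:3][CH2:5]1`. Two bonds form in the same step: C2-C9 forms between the carbon end of the chain and the substituted alkene carbon, and N3-C5 forms between the nitrogen end and the methylene end. C9-C5 drops to a single bond in that step, and C2-N1, a triple bond in the reactant, is a double bond in the product. The five reacting atoms C2, N1, N3, C5 and C9 make up the ring of the transition state.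

The product, `CC(=O)N(C)[C@:9]1(C)[CH:2]=[N:1][NH:3][CH2:5]1`, is neutral as drawn and contains a ring of five atoms, running C9, C2, N1, N3, C5 and back to C9. C2 keeps its hydrogen, and N3 keeps its hydrogen as a ring N-H group. C5 is a ring methylene group between N3 and C9. C9 is a ring carbon with no hydrogen, and it holds the methyl group and the amide nitrogen, whose methyl and acetyl groups stay outside the ring. The product is drawn with one configuration at C9.

As drawn, this reaction is a 1,3-dipolar cycloaddition of a nitrile imine to an alkene; a card of that class is counted over 33 such reactions that we have computed ourselves, each with a path that joins its two ends; all of them are computed here along the path that bonds the substituted carbon of the alkene to the carbon end of the dipole, and pair a nitrile imine with a 1,1-disubstituted alkene, allene, a doubly activated cyclic alkene or a doubly activated open-chain alkene. Energies are electronic energies at ωB97M-V/def2-TZVP//B3LYP-D3(BJ)/def2-SVP in the gas phase; a barrier counts from the separated molecules. On the card the middle eight tenths of the barriers run from 3.4 kcal/mol to 11.7 kcal/mol, around a median of 7.8 kcal/mol. As an estimate for a member left out, the median of the others has a mean absolute error of 3.2 kcal/mol; for 39% of the members it lies within two kcal/mol. This reaction's own estimate, made without it, is 7.7 kcal/mol. Its calculated barrier is 12.9 kcal/mol. Among the card's barriers this one lies over the upper end of the span that holds eight of ten. The estimate is 5.2 kcal/mol too low; this miss is larger than the card's mean error, 3.2 kcal/mol. At the saddle point, C2-C9 measures 2.29 Å to 2.45 Å in eight of ten of the card's reactions, 2.35 Å by the card's estimate and 2.33 Å in the calculation; N3-C5 measures 2.18 Å to 2.43 Å in eight of ten of the card's reactions, 2.36 Å by the card's estimate and 2.30 Å in the calculation. By how far its bonds have changed, this is an early transition state.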